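`C[c:3]1[n:4][n:7](-c2ccoc2)[c:2](=O)[o:6]1`

Student: Which bonds change in this step, and how far does its computed barrier shift?

Tutor: With a methyl group on C3 and a furan ring on N7, the step as drawn is `C[c:3]1[n:4][n:7](-c2ccoc2)[c:2](=O)[o:6]1>>C[C:3]#[N+:4][N-:7]c1ccoc1.O=[C:2]=[O:6]`. As drawn, from left to right, this step is a loss of carbon dioxide from a 1,3,4-oxadiazol-2(3H)-one to a nitrile imine. The reactant, `C[c:3]1[n:4][n:7](-c2ccoc2)[c:2](=O)[o:6]1`, is a five-membered ring of C3, N4, N7, C2 and O6. C2 bears a carbonyl oxygen outside the ring and stands between N7 and O6, while C3 stands between O6 and N4. Two ring bonds break: C3-O6 and N7-C2. These two breaks divide the ring into two fragments. One fragment holds C2, O6 and the carbonyl oxygen and leaves as `O=[C:2]=[O:6]`, where C2-O6 rises to a double bond. The other fragment is `C[C:3]#[N+:4][N-:7]c1ccoc1`, an open chain of C3, N4 and N7. In that chain, N4 carries a formal positive charge and N7 a formal negative charge. C3-N4 is drawn there as a triple bond.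

The barriers told here are electronic energies, all at B3LYP-D3(BJ)/def2-SVP; nothing was optimised in a solvent model: the gas-phase geometries are kept, and the energy in such a model is computed on them as they are; barriers are heights above the reactant at its lowest located minimum. This step's barrier is 54.0 kcal/mol in the gas phase and 48.8 kcal/mol in a conductor-like polarizable continuum model of acetonitrile; that makes a shift of -5.2 kcal/mol. Among the steps counted for the class, 111 in all, the shift of the barrier has -4.0 kcal/mol as its median and -5.4 kcal/mol to -2.7 kcal/mol as the span of eight in ten; this step is one of the counted; it lies within that span. If a further step of this class is in question, take 4.0 kcal/mol off its barrier in the gas phase to estimate the one in the conductor-like model of acetonitrile; the margin on that is 1.4 kcal/mol (so far does the span reach from its median); the margin tells how well the one medium's barrier can stand in for the other's, nothing on the continuum model's accuracy. Worked through for this step, 54.0 kcal/mol less 4.0 kcal/mol equals 50.0 kcal/mol; the barrier computed in the conductor-like model of acetonitrile is 48.8 kcal/mol, and that leaves 1.2 kcal/mol, inside the margin; the barrier in the gas phase, left as it is, lies 5.2 kcal/mol from the value computed in the conductor-like model of acetonitrile.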